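How do I read this pyrone and acetylene from their drawings, and what margin do I keep on the barrier of their reaction?

Take the structures as drawn: `C[Si](C)(C)[c:3]1[cH:7][cH:2]c(=O)o[cH:1]1.[CH:9]#[CH:5]>>C[Si](C)(C)[C:3]1=[CH:7][C@@H:2]2C(=O)O[C@H:1]1[CH:5]=[CH:9]2`. The step drawn here, read from left to right, is a Diels-Alder reaction of a 2-pyrone with an alkyne.

Start with what sits on and next to the atoms that react. The pyrone `C[Si](C)(C)[c:3]1[cH:7][cH:2]c(=O)o[cH:1]1` is a six-membered ring of five carbons and one oxygen. Its reacting carbons are C1 and C2, with C3 and C7 between them on one side of the ring and the carbonyl carbon and ring oxygen on the other. C1 bears a hydrogen and is bonded to the ring oxygen. C2 bears a hydrogen and is bonded to the carbonyl carbon. The trimethylsilyl group sits on C3, the ring neighbour of C1, and C7 bears a hydrogen. The partner, acetylene `[CH:9]#[CH:5]`, has C9 and C5, each carrying one hydrogen and joined by a triple bond.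

Now write the pyrone ring with localised bonds: a double bond between C3 and C1, a double bond between C2 and C7, and a single bond between C7 and C3. Two bonds form, C2-C9 and C1-C5. C9-C5 drops to a double bond. C3-C1 drops to a single bond, and C2-C7 drops to a single bond as well. C7-C3 rises to a double bond.

The product `C[Si](C)(C)[C:3]1=[CH:7][C@H:2]2[CH:9]=[CH:5][C@@H:1]1OC2=O` is bicyclic, with C1 and C2 as its bridgeheads. Three two-atom bridges link them: C3 and C7, C5 and C9, and the ring oxygen with the carbonyl carbon. C1 now bears C5 as its new neighbour and C2 bears C9, and the trimethylsilyl group sits on a carbon of the new C7-C3 double bond.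

B3LYP-D3(BJ)/def2-SVP, gas phase, for energies, geometries and harmonic frequencies alike; in this class two molecules meet at the saddle point, and both barriers count from the separated molecules.

Zero-point energy is what a molecule's vibrations keep at absolute zero; a barrier takes in its change from starting point to saddle point.

The barrier goes from 18.8 kcal/mol in electronic energy to 19.8 kcal/mol with zero-point energy: by +1.0 kcal/mol.

Over 157 counted reactions of the class: a median of +0.7 kcal/mol, +0.5 kcal/mol to +1.0 kcal/mol for four in five.

Adding 0.7 kcal/mol to the electronic barrier of each of these reactions gave the one with zero-point energy to within 0.3 kcal/mol in at least four cases in five: the margin to keep.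

This reaction's own sum, 19.5 kcal/mol, misses the computed 19.8 kcal/mol by 0.3 kcal/mol: inside the margin.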